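`C[C:8](=O)[O:7][NH:6][CH2:9][CH:3](C)C`

Begin with the bonds. C3-C8 forms; C3-C9 breaks and C8-O7 breaks. Here is the whole step with its labels, so that you can check me: `C[C:8](=O)[O:7][NH:6][CH2:9][CH:3](C)C>>C[C:8](=O)[CH:3](C)C.[O-:7][NH+:6]=[CH2:9]`.

What sits where in the reactant `C[C:8](=O)[O:7][NH:6][CH2:9][CH:3](C)C`? C8 is the carbonyl carbon of an acetyl group, and it is bonded to O7. O7 is bonded to N6, N6 carries a hydrogen and is bonded to the methylene carbon C9, and C9 is bonded to C3, the carbon that bears two methyl groups. Count round with me: C3, C9, N6, O7, C8. The reacting atoms form a ring of five atoms at the transition state. In the products, C3 is bonded to the acetyl carbon in the ketone `CC(=O)C(C)C`, and C9, N6 and O7 make up the second molecule, `[CH2:9]=[NH+:6][O-:7]`, where C9-N6 rises to a double bond.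

Three questions are open. How long are the three forming and breaking bonds at the saddle point? How far has each come in bond order? And does the saddle point look like one side or the other?

The energies are electronic energies at B3LYP-D3/TZVP in the gas phase, each side as the set optimised it, each molecule on its own: the energies and the saddle point come from the RGD1 data set, which assigned the saddle point to this reaction with a trained classifier and reports no path followed from it at a DFT level. Ours are the bond orders (Wiberg, IAO basis) and the IAO charges, at B3LYP-D3(BJ)/def2-SVP on the set's geometries.

Take the lengths to begin with. The optimised saddle point shows 2.14 Å for C3-C8 and 2.53 Å for C3-C9 and 1.66 Å for C8-O7 at the transition state. Now the shares of change. For the new carbon-carbon bond, C3-C8 has made 46% of its change in bond order. For the two breaking bonds, C3-C9 has made 70% of its change in bond order, and C8-O7 has made 45% of its change in bond order. How do the two breaking bonds compare? C3-C9 is further along than C8-O7 at the transition state, because the bond order of C3-C9 at the transition state, 0.30, is smaller than that of C8-O7, 0.60. What about the bond that is drawn double in the small product? The calculation finds a bond order of 1.49 for C9-N6 at the transition state.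

Where does the saddle point stand between the two sides? Over the whole set, on average the three forming and breaking bonds stand at 54% of their change in bond order, and the saddle point is central.

Only now ask about energy. How high is the climb? The computed result is a barrier above the reactant that comes to 90.9 kcal/mol. How do the two sides compare? The step comes with a 31.1 kcal/mol reaction energy. And the way back? For the back reaction you have a reverse barrier above the separate products that comes to 59.8 kcal/mol.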